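Student: When somebody quotes the barrier of this cycloaddition, which number do they mean?

Let us begin with the two molecules as drawn. In `CC(=O)[C:1]#[N+:7][O-:9]` the reacting carbon C1 carries an acetyl group and is triply bonded to N7, which holds a formal positive charge and is bonded to O9, which holds the negative one. In `CC/[CH:6]=[CH:8]/C` the double bond C8-C6 has a methyl group on C8 and an ethyl group on C6, on opposite sides of the double bond. The product `CC[C@@H:6]1[O:9][N:7]=[C:1](C(C)=O)[C@H:8]1C` tells us what has to happen. C1-C8 forms and O9-C6 forms. The bond C1-N7 drops to a double bond, and C8-C6 drops to a single bond. At the transition state the reacting atoms C1, N7, O9, C6 and C8 form a ring of five atoms, and the acetyl, methyl and ethyl groups all remain outside it.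

That much the drawings give. What they leave open is this: how high does the saddle point lie, and does a single answer exist once the geometries are fixed?

A barrier means something only when its convention is named. Here, energies are given in electronic energy at ωB97M-V/def2-TZVP//B3LYP-D3(BJ)/def2-SVP in the gas phase, unless something else is named, and a barrier is counted from the separated molecules. Under that convention the calculation finds a 9.9 kcal/mol barrier in electronic energy above the separated molecules at ωB97M-V/def2-TZVP//B3LYP-D3(BJ)/def2-SVP in the gas phase.

Now keep every atom where it is and change the method alone. What does each level make of the same structures? Set side by side, on the geometries optimised at B3LYP-D3(BJ)/def2-SVP, the saddle point's and those of the minima on both sides, the barrier in electronic energy above the separated molecules in the gas phase comes to 5.2 kcal/mol at B3LYP-D3(BJ)/def2-SVP, 3.6 kcal/mol at B3LYP-D3(BJ)/6-31G(d), 12.0 kcal/mol at M06-2X/def2-TZVP, 5.9 kcal/mol at PBE0-D3(BJ)/def2-SVP and 9.9 kcal/mol at ωB97M-V/def2-TZVP.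

Each of these can be read against the level that produced the geometries. For the other basis set with the same functional, in electronic energy in the gas phase, the change from B3LYP-D3(BJ)/def2-SVP to B3LYP-D3(BJ)/6-31G(d)//B3LYP-D3(BJ)/def2-SVP lowers the barrier, counted from the separated molecules, by 1.6 kcal/mol. For the next functional, in electronic energy in the gas phase, the change from B3LYP-D3(BJ)/def2-SVP to PBE0-D3(BJ)/def2-SVP//B3LYP-D3(BJ)/def2-SVP moves the barrier, counted from the separated molecules, by 0.7 kcal/mol, which counts as about the same. And finally, in electronic energy in the gas phase, the change from B3LYP-D3(BJ)/def2-SVP to M06-2X/def2-TZVP//B3LYP-D3(BJ)/def2-SVP raises the barrier, counted from the separated molecules, by 6.8 kcal/mol.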